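`CC[C:6]#[N+:1][O-:5].CS[C:2]#[C:8]C>>CC[c:6]1[n:1][o:5][c:2](SC)[c:8]1C`

`CC[C:6]#[N+:1][O-:5].C[C:8]#[C:2]Br>>CC[c:6]1[n:1][o:5][c:2](Br)[c:8]1C`

Each of the two reactions drawn here, read from left to right, is a 1,3-dipolar cycloaddition of a nitrile oxide to an alkyne.

Single change: C2 carries a methylthio group in the methylthio member and a bromine atom in the bromo member; nothing else differs. The nitrile oxide is the same in both: an ethyl group on C6, C6 triple-bonded to N1, and N1 with a formal plus charge and bonded to O5, which has a formal minus charge. The alkyne has its triple bond between C2 and C8, with a methyl group on C8 and the changed group on C2. Two bonds form in each reaction, C6-C8 and O5-C2: C6 of the nitrile oxide joins the methyl-bearing alkyne carbon, and O5 joins the carbon with the changed group. Nothing breaks in the drawing. C6-N1 and C8-C2, triple on the left, stand as ring bonds on the right. The changed group sits directly on a reacting atom: C2 gains the bond to O5 and keeps its bond to sulfur or bromine. The products are isoxazoles, each with a ring of five atoms: O5 is bonded to N1 and C2, and the ring runs on through C6 and C8. C6 keeps the ethyl group and C8 the methyl group. C2 holds the methylthio group in the methylthio member's product and the bromine atom in the bromo member's.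

Which barrier is the lower is said only for gaps over 1.0 kcal/mol; the numbers compared are electronic energies at B3LYP-D3(BJ)/def2-SVP; both media use one set of geometries, optimised in the gas phase; the two barriers have the same kind of zero: the separated molecules.

In the gas phase the barrier is 11.8 kcal/mol for the methylthio member and 14.3 kcal/mol for the bromo member; between the two lies a gap of 2.5 kcal/mol, the methylthio member being the lower.

The methylthio member's barrier stands at 13.0 kcal/mol and the bromo member's at 14.9 kcal/mol in a conductor-like polarizable continuum model of toluene; the gap is 1.9 kcal/mol, and the lower barrier is the methylthio member's.

Between the gas phase and the conductor-like model of toluene the two barriers move by +1.2 kcal/mol (the methylthio member) and +0.6 kcal/mol (the bromo member); taken as the bromo member's barrier less the methylthio member's, the gap is +2.5 kcal/mol in the gas phase and +1.9 kcal/mol in the conductor-like model of toluene, a move of 0.6 kcal/mol.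

Among 342 counted pairs that 234 reactions of the class form, a gap moves by 0.2 kcal/mol in the median where a barrier moves by 1.1 kcal/mol (sizes alone), and by 0.5 kcal/mol or less in eight pairs of ten; of the 180 pairs with a called gap in the gas phase the order is the same in the conductor-like model of toluene for 162, the other way round for none and too close to call for 18; this pair is among those counted.

Turning to a further pair of the class, what the gap is in the gas phase serves as the estimate in the conductor-like model of toluene, and eight of ten stay within 0.5 kcal/mol of that; against a gap's 0.2 kcal/mol, a barrier's own median move is 1.1 kcal/mol: twice as much or more; these numbers are on the change of medium alone, not on how true the continuum model is.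

Worked on this pair: a move of 0.6 kcal/mol, beyond the allowance of 0.5 kcal/mol; the pair's order holds: the methylthio member has the lower barrier in the gas phase and in the conductor-like model of toluene.

How often such an estimate holds was counted on some computed cases of the class; for further cases it may hold less often.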